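The fluoro member is drawn as `C[C:7]1=[C:2](F)[CH2:4][S:9](=O)(=O)[CH2:8]1>>C[C:7]([C:2](F)=[CH2:4])=[CH2:8].O=[S:9]=O`, and the 4-(trifluoromethyl)phenyl member as `C[C:7]1=[C:2](c2ccc(C(F)(F)F)cc2)[CH2:4][S:9](=O)(=O)[CH2:8]1>>C[C:7]([C:2](c1ccc(C(F)(F)F)cc1)=[CH2:4])=[CH2:8].O=[S:9]=O`. The two reactions shown share their class: either one, taken from left to right as drawn, is a cheletropic loss of sulfur dioxide from a 3-sulfolene to a diene.

Both members share one skeleton: each left-hand side is a single molecule built on a five-membered ring of four carbon atoms and one sulfur atom, and the sulfur atom bears two oxygen atoms. Within that ring, C7 carries a methyl group and is double-bonded to C2, while the methylene carbons C4 and C8 link C2 and C7 to S9. Each right-hand side holds two separate molecules: sulfur dioxide, which contains S9, and an open-chain diene with the carbon sequence C4, C2, C7, C8. The same changes separate the two sides in both members. The bonds C4-S9 and C8-S9 are gone. C4-C2 rises to a double bond, C7-C8 rises to a double bond, and C2-C7 drops to a single bond. No pair of atoms is newly joined. The one group that differs stands on C2: a fluorine atom in the fluoro member, and a 4-(trifluoromethyl)phenyl group, bound through a ring carbon, in the 4-(trifluoromethyl)phenyl member. On the left-hand side, C2 is itself an atom whose bonds change; it is next to C4, which is bonded to S9, and C7 stands between it and C8. On the right-hand side, the group stands on the same atom, an inner carbon of the diene, next to the methylene end C4.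

Reactants and products keep their gas-phase structures, and the solvent model is applied to these in a single-point calculation; which member has the lower, that is the more negative, reaction energy is said only for differences above 1.0 kcal/mol; neither the kind of energy nor the level changes: each number is an electronic reaction energy at B3LYP-D3(BJ)/def2-SVP; a reaction energy is, for both members, the difference between the separate, relaxed molecules of the two sides, left-hand side subtracted from right-hand side. The fluoro member has a reaction energy of 5.1 kcal/mol in the gas phase, the 4-(trifluoromethyl)phenyl member one of 9.8 kcal/mol: a difference of 4.7 kcal/mol, and the fluoro member lies lower. In a conductor-like polarizable continuum model of acetonitrile the fluoro member shows a reaction energy of 8.2 kcal/mol, the 4-(trifluoromethyl)phenyl member one of 14.2 kcal/mol, so that the fluoro member lies 6.0 kcal/mol lower. The 4-(trifluoromethyl)phenyl member's reaction energy less the fluoro member's equals the energy of an exchange on paper, in which the 4-(trifluoromethyl)phenyl member's reaction runs forwards and the fluoro member's backwards. Between the gas phase and the conductor-like model of acetonitrile the shifts in reaction energy are +3.1 kcal/mol for the fluoro member, +4.4 kcal/mol for the 4-(trifluoromethyl)phenyl member: the difference goes from +4.7 kcal/mol to +6.0 kcal/mol, a change of 1.3 kcal/mol. For 365 pairs from 285 reactions of the class, one reaction energy shifts by 3.2 kcal/mol and a pair's difference by 0.5 kcal/mol (median sizes); in eight pairs out of ten the difference changes by 0.9 kcal/mol at most; of 269 pairs with a lower member in the gas phase, that member is still the lower in the conductor-like model of acetonitrile in 258, the other one in none, and the call is too close in 11; that count includes this pair. If a further pair from the class is to be judged, no correction is applied: the difference in the gas phase is taken over in the conductor-like model of acetonitrile, and eight times out of ten that misses by 0.9 kcal/mol or less; of the 269 ranked pairs the ranking survives in 258; one reaction energy alone shifts by 3.2 kcal/mol in the median, at least double the 0.5 kcal/mol of a difference; agreement between the two settings is counted; the accuracy of the continuum model is a separate matter. This pair's own difference changes by 1.3 kcal/mol between the two settings, outside the rule's 0.9 kcal/mol; in the gas phase as in the conductor-like model of acetonitrile, the lower reaction energy belongs to the fluoro member.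

How often such an estimate holds was counted on some computed cases of the class; for further cases it may hold less often.

The gas-phase reaction energies are better taken from ωB97M-V/def2-TZVP, which on the same geometries gives +15.1 kcal/mol for the fluoro member and +18.9 kcal/mol for the 4-(trifluoromethyl)phenyl member.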